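On the left of `CS[C:8](=[S:6])[O:9][CH2:5][CH2:7]C(F)(F)F>>CS[C:8]([SH:6])=[O:9].FC(F)(F)[CH:7]=[CH2:5]`, the thiocarbonyl carbon C8 carries the sulfur S6 by a double bond, a methylsulfanyl group and the oxygen O9. O9 links C8 to the methylene carbon C5, and C5 is joined to C7, which bears the trifluoromethyl group and two hydrogens, one of them H7. The step drawn here, read from left to right, is a Chugaev elimination. Read along the bonds, S6, C8, O9, C5, C7 and H7 form an open chain, and its two ends, S6 and H7, are the atoms that become bonded. The single reactant `CSC(=S)OCCC(F)(F)F` gives two products. One is `CS[C:8]([SH:6])=[O:9]`, in which C8 carries a methylsulfanyl group, the carbonyl oxygen O9 and the thiol sulfur S6 that holds H7. The other is the alkene `FC(F)(F)[CH:7]=[CH2:5]`, in which C7 holds the trifluoromethyl group and one hydrogen and C5 is the methylene end. H7 passes from C7 to S6: H7-S6 forms and H7-C7 breaks. C5-O9 breaks as well. C7-C5 rises to a double bond, O9-C8 rises to a double bond, and C8-S6 drops to a single bond. Reaction energies are differences between the separate, relaxed molecules of the two sides; all energies are electronic energies in the gas phase; both levels are run on one set of geometries, from B3LYP-D3(BJ)/def2-SVP. From M06-2X/def2-TZVP to ωB97M-V/def2-TZVP this step's reaction energy goes from 15.9 kcal/mol to 14.3 kcal/mol, a shift of -1.6 kcal/mol. For this class (148 counted steps), the median shift is -0.8 kcal/mol, with eight of ten between -1.5 kcal/mol and -0.3 kcal/mol; among those counted, this step lies under that span. For a further step of this class, the reaction energy at ωB97M-V/def2-TZVP is estimated as the one at M06-2X/def2-TZVP less 0.8 kcal/mol, with a margin of 0.7 kcal/mol (how far the span above reaches from its median); such a margin covers the move from one level to the other and says nothing of the error left at the second. Worked on this step, 15.9 kcal/mol less 0.8 kcal/mol makes 15.1 kcal/mol; at ωB97M-V/def2-TZVP the calculation gives 14.3 kcal/mol; the difference, 0.8 kcal/mol, is outside the margin.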